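Bonds to be made and broken, by their atom labels, come off this drawing: `C/[CH:8]=[CH:2]\[C:5](N)=[C:3](O)O>>C[CH:8]1[C:3](O)(O)[C:5](N)=[CH:2]1`. A carbon-carbon bond forms, a carbon-carbon single bond becomes a double bond and two carbon-carbon double bonds become single bonds: this pattern the step shares with the other members of its class, steps that start from one molecule, all from a public data set, all recomputed alike. In the steps of one class the same bonds change and the same ones share an atom; the members have at most 10 non-hydrogen atoms. C3-C8 is the one new bond, and it joins the two ends of the diene. Nothing breaks outright: C3-C5 drops to a single bond, C5-C2 rises to a double bond and C2-C8 drops to a single bond. The reactant is an open-chain diene: C8 and C2 share one double bond, C5 and C3 share the other, and a single bond links C2 to C5. C8 carries a methyl group and one hydrogen, C2 carries one hydrogen, C5 carries an amino group and C3 carries two hydroxyl groups. As drawn, the methyl group on C8 and C5 on C2 stand cis across their double bond. The product is a cyclobutene, and its new ring holds C8, C3, C5 and C2. C3 is now a saturated ring carbon bearing both hydroxyl groups, C8 a saturated ring carbon bearing the methyl group and one hydrogen, and C5 an alkene ring carbon bearing the amino group. The geometries come from B3LYP-D3(BJ)/def2-SVP; the barriers, electronic energies in the gas phase, count from the minimum at the reactant end of the path. From B3LYP-D3(BJ)/def2-SVP to ωB97M-V/def2-TZVP this step's barrier goes from 48.2 kcal/mol to 48.8 kcal/mol: by +0.6 kcal/mol. Over 388 steps of the class, computed alike, that change has a median of +1.2 kcal/mol; its middle eight tenths run from -0.1 kcal/mol to +2.5 kcal/mol: this step lies inside that span. A median move of +1.2 kcal/mol is less than the scatter around it: the allowance counts for more than the median; the barrier at ωB97M-V/def2-TZVP of a next step computed alike is estimated by its barrier at B3LYP-D3(BJ)/def2-SVP with the class's median added, give or take 1.3 kcal/mol: the sum lay that near in eight of ten or more of the steps counted. If nothing is added, this step's barrier at B3LYP-D3(BJ)/def2-SVP is 0.6 kcal/mol off the one at ωB97M-V/def2-TZVP; once the median is added the distance is 0.6 kcal/mol (the sum: 49.4 kcal/mol): within the allowance. The 388 steps counted include this step.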